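The question is what happens when `[C-:5]#[N+:1][CH2:2]C(=O)CC` rearranges to `CCC(=O)CC#N`: how the atoms shift, how high the barrier is and what the transition state looks like.

The forecaster thought of a rearrangement of an isocyano group into a cyano group, a unimolecular shift of the alkyl carbon from the nitrogen to the terminal carbon. As drawn, the ketone carbonyl carries an ethyl group on one side and the methylene carbon C2 on the other. C2 is bonded to N1, which bears a formal positive charge, and N1 is triply bonded to C5, which bears a formal negative charge. C2-N1 breaks and C2-C5 forms. N1 and C5 stay triply bonded in the product as drawn.

The forecaster pictured C2 passing sideways over that triple bond in a bridged transition state. The forecaster reasoned that the shift would be expensive because the migrating carbon would be short of electrons in the bridge and the triple bond would have to bend. The forecaster argued that the carbonyl next to C2 would withdraw electrons. That pull should make the partial positive character on C2 harder to bear. The forecaster thought that the carbonyl oxygen might interact weakly with the developing charge. The forecaster expected a barrier somewhat above that of a plain primary alkyl isonitrile. The forecaster also expected a fairly symmetric bridge. Both changing bonds should be stretched to comparable lengths, with C2 nearly equidistant from N1 and C5. The forecaster concluded that the transition state would be central.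

Now the calculation. The saddle point linking the two minima has a single imaginary frequency of 489i cm-1. The path runs in one stage.

For the energies, what follows is electronic energy at ωB97M-V/def2-TZVP on geometries from B3LYP-D3(BJ)/def2-SVP in the gas phase wherever nothing else is named, with each barrier counted from the reactant at its lowest located minimum. The overall change has a reaction energy in electronic energy between the separate, relaxed molecules of the two sides at ωB97M-V/def2-TZVP//B3LYP-D3(BJ)/def2-SVP in the gas phase that comes to -20.9 kcal/mol. The surrounding medium is the next thing to look at, ahead of the height of the barrier itself. Going from the gas phase to the SMD (solvation model based on density) continuum model of toluene at B3LYP-D3(BJ)/def2-SVP, in electronic energy, moves the barrier, counted from the reactant at its lowest located minimum, by 0.1 kcal/mol, which counts as about the same. Going from the gas phase to the SMD (solvation model based on density) continuum model of acetonitrile at B3LYP-D3(BJ)/def2-SVP, in electronic energy, moves the barrier, counted from the reactant at its lowest located minimum, by 0.4 kcal/mol, which counts as about the same. The height itself comes next. Keeping the structures of the saddle point and of the minima on both sides as B3LYP-D3(BJ)/def2-SVP gave them, the barrier in electronic energy above the reactant at its lowest located minimum in the gas phase is 46.0 kcal/mol at B3LYP-D3(BJ)/def2-SVP, 42.5 kcal/mol at B3LYP/6-31G(d), 46.7 kcal/mol at PBE0-D3(BJ)/def2-SVP, 43.0 kcal/mol at ωB97X-D/6-311+G(d,p) and 40.7 kcal/mol at ωB97M-V/def2-TZVP. The blind forecast of 40.0 kcal/mol for the barrier in electronic energy above the reactant at its lowest located minimum at ωB97M-V/def2-TZVP//B3LYP-D3(BJ)/def2-SVP in the gas phase lies 0.7 kcal/mol under the calculated value and counts as a hit.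

The structure of the saddle point is the next subject. C2-N1 is the bond that breaks. The optimised structures put its length at two points, C2-N1 at 1.41 Å at the reactant end of the path and C2-N1 at 1.88 Å at the transition state. The forecast of 1.80 Å for C2-N1 is 0.08 Å shorter than the calculated value and counts as a hit.

C2-C5 is the bond that forms. Here the optimised structures have C2-C5 at 1.46 Å at the product end of the path and C2-C5 at 1.78 Å at the transition state. On the distance to C5, the forecast of 1.85 Å for C2-C5 is 0.07 Å longer than the calculated value and counts as a hit.

The motion across the saddle point can be divided between these two bonds. C2-N1 makes up 71% of the stretching of the two forming and breaking bonds in the imaginary mode, and C2-C5 makes up 29% of the stretching of the two forming and breaking bonds in the imaginary mode.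

Lengths alone leave the electronic side open, and for that side the bond orders are of Wiberg's kind, in the IAO basis and the charges are IAO charges, at B3LYP-D3(BJ)/def2-SVP. The nitrogen end of the triple bond shows a charge of -0.12 e on N1 at the reactant end of the path and a charge of -0.19 e on N1 at the transition state. The terminal carbon shows a charge of -0.09 e on C5 at the reactant end of the path and a charge of -0.06 e on C5 at the transition state. The two changing bonds themselves carry a bond order of 0.57 for C2-C5 and a bond order of 0.42 for C2-N1. Measured from one end of the path to the other, C2-C5 has made 53% of its change in bond order, and C2-N1 has made 60% of its change in bond order. On average the two forming and breaking bonds stand at 56% of their change in bond order. As to the look of the saddle point, the blind forecast that the transition state would be central holds: the saddle point is central.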